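The bonds at stake in `C[Si](C)(C)C[C:3]1=[CH:5][C:9](=O)[C@H:6]1F>>C[Si](C)(C)C/[C:3]([CH:5]=[C:9]=O)=[CH:6]\F` are C9-C6, C9-C5, C3-C6 and C5-C3. One of them breaks outright, C9-C6, and no bond forms between atoms that were apart as drawn. The reactant is a four-membered ring of carbons, running C3, C5, C9, C6 and back to C3. C3 and C5 share the ring double bond, C9 holds the carbonyl oxygen, and C6 bears fluorine and one hydrogen as a stereocentre. C3 also carries the trimethylsilylmethyl group, while C5 has one hydrogen. With C9-C6 broken, the ring becomes an open chain that runs C6, C3, C5, C9 and ends in oxygen. Each carbon of the chain can now be checked for its bonds. C9 is left one bond short, and C9-C5 rises to a double bond, so that C9 carries double bonds to both C5 and oxygen. C6 is left one bond short too, and C3-C6 rises to a double bond. C3 cannot then keep its double bond to C5 as well, so C5-C3 drops to a single bond. The four changes close the count at every carbon, with C5 keeping its one hydrogen and C6 its fluorine and hydrogen. The product `C[Si](C)(C)C/[C:3]([CH:5]=[C:9]=O)=[CH:6]\F` is therefore a ketene, C5 to C9 to oxygen, joined through C5-C3 to the alkene C3-C6. The stereocentre at C6 is gone in this structure, and the drawing fixes the alkene geometry: fluorine stands cis to the trimethylsilylmethyl group and trans to C5. The silicon atom and its three methyl groups stay untouched, one methylene away from C3, and the carbon-oxygen double bond is drawn double on both sides.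

No structure was relaxed in a solvent: each number there rests on single points at the gas-phase geometries and is set against the gas phase; energies are electronic, at B3LYP-D3(BJ)/def2-SVP, the barrier counted from the minimum at the reactant end of the path; 0.5 kcal/mol or less counts as about the same. The calculation assigns this ring opening a barrier of 22.9 kcal/mol in the gas phase. With the conductor-like model, acetonitrile raises the barrier by 1.8 kcal/mol; toluene raises it by 1.0 kcal/mol. With SMD, acetonitrile raises the barrier by 2.2 kcal/mol; toluene raises it by 1.5 kcal/mol. The conductor-like model and SMD lie within 0.5 kcal/mol of each other in the barrier, for each solvent. Charges are IAO charges. The labelled atoms are the ring carbons C3, C5, C9 and C6 as drawn; at them C9-C6 breaks, C9-C5 and C3-C6 rise to double bonds, and C5-C3 drops to a single bond. Signs aside, the labelled atoms bear about as much charge at the transition state as at the reactant end of the path. Take 100 steps computed alike whose labelled atoms bear about as much charge, signs aside, at the transition state: acetonitrile in the conductor-like model lowers the barrier in 48 of them, leaves it about the same in 35 and raises it in 17; this step is among the 17 with the higher barrier; in SMD acetonitrile raises this step's barrier.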